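`CC(=O)[C:3]#[N+:2][S-:5].CC[C:8](C1CC1)=[O:1]`

Two bonds have to be made, C3-C8 and S5-O1, and none has to be broken: `CC(=O)[C:3]#[N+:2][S-:5].CC[C:8](C1CC1)=[O:1]>>CC[C@@:8]1(C2CC2)[C:3](C(C)=O)=[N:2][S:5][O:1]1`.

The step drawn here, read from left to right, is a 1,3-dipolar cycloaddition of a nitrile sulfide to a carbonyl group. This way round is one of two ways in which these two partners could add; calculation alone does not settle which way such partners take in an experiment.

What are the two partners? The nitrile sulfide is `CC(=O)[C:3]#[N+:2][S-:5]`, a chain of C3, N2 and S5. C3 is triple-bonded to N2, which bears the formal positive charge, and S5, at the end of the chain, bears the formal negative charge. An acetyl group stands on C3.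

The carbonyl partner is the ketone `CC[C:8](=[O:1])C1CC1`. Its carbon C8 is double-bonded to O1 and bears an ethyl group and a cyclopropyl group.

Which end meets which? C3, the carbon end of the nitrile sulfide, meets the carbonyl carbon C8. S5, the sulfur end, meets the carbonyl oxygen O1.

What happens to the multiple bonds? C8-O1 drops to a single bond. C3-N2, drawn triple in the nitrile sulfide, is drawn double in the product.

What is new in the product? It is `CC[C@:8]1(C2CC2)[O:1][S:5][N:2]=[C:3]1C(C)=O`, with a five-membered ring of C8, C3, N2, S5 and O1 and neither formal charge. C8 is a stereocentre bearing the ethyl group, the cyclopropyl group, O1 and C3, and S5 stands between N2 and O1.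

In the steps of this class two molecules meet at the saddle point; either barrier is a height above the separated molecules; energies, harmonic frequencies and geometries are from B3LYP-D3(BJ)/def2-SVP, each gas ideal, 1 atm, 298.15 K. A free energy of activation holds more than the electronic barrier: the changes in zero-point energy and thermal enthalpy, and the entropy change times minus the temperature. This step shows 15.5 kcal/mol as electronic barrier and 30.5 kcal/mol in free energy, hence a correction of +15.0 kcal/mol. +14.7 kcal/mol is the entropy term by itself: where two molecules moved and turned freely, one unit does so at the saddle point, and the rest has become vibration. The median of the corrections over 52 counted steps of this class is +13.8 kcal/mol; between +12.3 kcal/mol and +15.1 kcal/mol lie four of five; the step told here lies inside that range. To estimate a further step of this class, add 13.8 kcal/mol to its electronic barrier and expect to be within 1.5 kcal/mol, as for at least four in five counted steps. This step's own sum, 29.3 kcal/mol, misses the computed 30.5 kcal/mol by 1.2 kcal/mol: inside the margin.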